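Which bonds have to be made and broken in `Cl/[CH:1]=[CH:6]/[CH:2]=[CH2:5].C1CC1[CH:3]=[O:8]>>Cl[C@@H:1]1[CH:6]=[CH:2][CH2:5][O:8][C@H:3]1C1CC1`, and where does this step stand in its class?

As drawn, from left to right, this step is a hetero-Diels-Alder reaction of a diene with a heterodienophile.

Two bonds form: C1-C3 joins one end of the diene to the carbonyl carbon, and C5-O8 joins the other end of the diene to the carbonyl oxygen. The left-hand molecule is a chlorobutadiene whose four-carbon chain runs C1, C6, C2, C5. C1 carries the chlorine and one hydrogen, and C5 is a methylene end. Its partner is cyclopropanecarbaldehyde: C3 is the carbonyl carbon, bearing the cyclopropyl group and one hydrogen, and O8 is the carbonyl oxygen. On the product side, C1-C6 drops to a single bond, C2-C5 drops to a single bond and C3-O8 drops to a single bond, while C6-C2 rises to a double bond. The product is a dihydropyran, a ring of six atoms with O8 as its one heteroatom. C1 and C3 are neighbouring stereocentres in this ring, each with its configuration drawn.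

A reaction energy is the difference between the separate, relaxed molecules of the two sides; the geometries come from B3LYP-D3(BJ)/def2-SVP and stay the same at both levels; electronic energies in the gas phase are used throughout.

At B3LYP-D3(BJ)/def2-SVP this step's reaction energy is -24.4 kcal/mol; at B3LYP-D3(BJ)/def2-TZVP it is -17.1 kcal/mol: a shift of +7.3 kcal/mol.

Within the class, over 648 counted steps, the shift has its median at +6.6 kcal/mol; +4.2 kcal/mol to +7.8 kcal/mol holds eight of ten; this step, one of those counted, lies inside that span.

For a further step of this class, add 6.6 kcal/mol to the value at B3LYP-D3(BJ)/def2-SVP, and the result estimates its reaction energy at B3LYP-D3(BJ)/def2-TZVP, with a margin of 2.4 kcal/mol, as far as that span reaches from the median; the margin tells how well the one level can stand in for the other in this class, not how accurate either is.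

Worked on this step, -24.4 kcal/mol plus 6.6 kcal/mol makes -17.8 kcal/mol; the calculation at B3LYP-D3(BJ)/def2-TZVP has -17.1 kcal/mol, 0.7 kcal/mol away, inside the margin. This step's reaction energy is better taken from ωB97M-V/def2-TZVP, which on the same geometries gives -25.4 kcal/mol.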